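What changes in this open-chain molecule when it closes its ring? Look first at the groups on and next to the reacting atoms in the drawing: `C/[N:7]=[CH:1]/[C:8](C(F)F)=[N+:4]=[N-:2]>>C[n:7]1[cH:1][c:8](C(F)F)[n:4][n:2]1`. As drawn, from left to right, this step is a ring closure of an alpha-diazoimine to a 1,2,3-triazole. On the left, the imine nitrogen N7 carries a methyl group, and its double bond runs to C1, which bears one hydrogen. A single bond joins C1 to C8, which holds a difluoromethyl group and the diazo unit. In that unit, C8 is double-bonded to N4 and N4 to N2; N4 bears the formal plus charge, and N2, the open end of the chain, bears the formal minus charge. On the right stands a five-membered ring of N7, C1, C8, N4 and N2, with no formal charges. The one new bond is N7-N2, which closes that ring, and no bond breaks as drawn. The three ring nitrogens are adjacent, with N2 in the middle and the methyl group on N7. The comparison is of electronic energies in the gas phase; reaction energies are differences between the minima at the two ends of the path; both levels are run on one set of geometries, from B3LYP-D3(BJ)/def2-SVP. This step's reaction energy is -24.0 kcal/mol at B3LYP-D3(BJ)/def2-SVP and -28.0 kcal/mol at ωB97M-V/def2-TZVP: a shift of -4.0 kcal/mol. In this class, with 38 steps counted, the median shift is -5.1 kcal/mol and eight of ten fall between -5.4 kcal/mol and -4.7 kcal/mol; among those counted, this step lies over that span. For a further step in this class, the estimate of the reaction energy at ωB97M-V/def2-TZVP is the value at B3LYP-D3(BJ)/def2-SVP less 5.1 kcal/mol, with a margin of 0.4 kcal/mol, as far as that span reaches from the median; such a margin covers the move from one level to the other and says nothing of the error left at the second. This step by the rule: -24.0 kcal/mol less 5.1 kcal/mol comes to -29.1 kcal/mol, against -28.0 kcal/mol at ωB97M-V/def2-TZVP, 1.1 kcal/mol away, outside the margin.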